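The groups around the reacting atoms can be read straight from the drawing: `CCC[C:6](=[CH2:5])[C:1](C(=O)OC)=[N+:3]=[N-:4]>>CCC[C:6]1=[C:1](C(=O)OC)[N:3]=[N:4][CH2:5]1`. C1 is the diazo carbon: it carries the diazo group, made of N3 and N4, and a methyl ester. Its third neighbour is C6, a vinyl carbon that bears an unbranched propyl chain and is double-bonded to C5. C5 is a plain methylene end, with two hydrogens and no other substituent. N3 carries the formal positive charge and N4, the outer atom of the diazo group, the formal negative charge. The reactant is an open chain with no ring in its reacting part, and reactant and product contain the same atoms. As drawn, from left to right, this step is a 1,5-electrocyclisation of a vinyldiazo compound to a 3H-pyrazole.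

Here the outer nitrogen and the methylene end get joined. C5-N4 is the one bond that forms. C5-C6 drops to a single bond. C6-C1 rises to a double bond, and C1-N3 drops to a single bond. No hydrogen moves, no atom leaves, and no bond in the ester or in the propyl chain changes.

The product contains a new five-membered ring of C1, N3, N4, C5 and C6, and its drawing has no formal charges. C1 now bears the ester group and N3 inside the ring, C6 bears the propyl chain, C5 sits as a ring methylene with its two hydrogens between N4 and C6, and a double bond joins N3 and N4.

Gas phase, electronic energies, barriers from the reactant at its lowest located minimum; the geometries come from B3LYP-D3(BJ)/def2-SVP. This step's barrier reads 27.1 kcal/mol at B3LYP/def2-SVP and 26.3 kcal/mol at B3LYP-D3(BJ)/def2-SVP, a move by -0.8 kcal/mol. The 54 steps of its class computed alike show -0.3 kcal/mol in the median for that change, eight of ten between -0.7 kcal/mol and -0.1 kcal/mol: this step lies under the lower end of that span. A small median move, -0.3 kcal/mol: on a next step of this class computed alike allow for 0.4 kcal/mol around the barrier at B3LYP/def2-SVP with the median added: so near the sum came to the barrier at B3LYP-D3(BJ)/def2-SVP in eight of ten or more of these steps. On this step itself 27.1 kcal/mol with the median added gives 26.8 kcal/mol, 0.5 kcal/mol from the 26.3 kcal/mol at B3LYP-D3(BJ)/def2-SVP: outside that allowance.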